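Nothing here goes on trust, so start with the drawing alone. `c1cc2[c:1]([C:4](=[O:6])[O-:2])[n:8][o:9][c:3]2cc1C1CCC1>>[O:6]=[C:4]=[O:2].c1cc([C:1]#[N:8])[c:3]([O-:9])cc1C1CCC1`

Read the left side atom by atom. C1 carries the carboxylate group: C4, with O6 and O2 on it, and the formal negative charge stands on O2. C1 is also bonded to N8, N8 to O9, and O9 to C3. The reactant holds a five-membered ring fused to a benzene ring. C3 is a carbon of that benzene ring, and a cyclobutyl group stands on the same ring.

Now the right side. C4 stands with O2 and O6 in a separate molecule. C1 and N8 make up a cyano group, and C1 stays on the benzene ring. O9 stays on C3 and bears the negative charge.

As drawn, from left to right, this step is a Kemp decarboxylation, in which a 1,2-benzisoxazole-3-carboxylate loses carbon dioxide as the N-O bond breaks, drawn as one step.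

As drawn, C4-C1 breaks and N8-O9 breaks. O2-C4 rises to a double bond. C1-N8 is drawn as the triple bond of the cyano group on the right.

The drawing stops there. It leaves open where the transition state lies on the way, how high it stands, and whether the two breaking bonds go in one move or in turn. For those the calculation is needed, and its terms come first. Energies are given in electronic energy at B3LYP-D3(BJ)/ma-def2-SVP (with p functions on hydrogen) in a conductor-like polarizable continuum model of acetonitrile and a barrier is counted from the minimum at the reactant end of the path, unless something else is named; the geometries were optimised in that medium too. Bond orders are Wiberg bond orders in the IAO basis and charges are IAO charges.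

Take the two bonds that break, C4-C1 and N8-O9, and test them on the climb. What do they look like part of the way up? The point at 49% of the stretch of the path in which the bonds change has an electronic energy at B3LYP-D3(BJ)/ma-def2-SVP (with p functions on hydrogen) in a conductor-like polarizable continuum model of acetonitrile of 20.5 kcal/mol above the minimum at the reactant end of the path, with 1.75 Å for C4-C1 (bond order 0.59), 2.07 Å for N8-O9 (0.44).

Where, then, does the transition state lie? The transition state is reached at 56% of the stretch of the path in which the bonds change.

How high is it? The calculation puts there a barrier that comes to 20.9 kcal/mol above the minimum at the reactant end of the path, in electronic energy at B3LYP-D3(BJ)/ma-def2-SVP (with p functions on hydrogen) in a conductor-like polarizable continuum model of acetonitrile. Beside it stands a barrier that comes to 28.5 kcal/mol above the minimum at the reactant end of the path, in electronic energy at ωB97M-V/def2-TZVP//B3LYP-D3(BJ)/ma-def2-SVP (with p functions on hydrogen) in a conductor-like polarizable continuum model of acetonitrile.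

A sceptic still presses on C4-C1 and N8-O9: do they go together, or one after the other? Along the path C4-C1 lags behind N8-O9. By how much? N8-O9 reaches half of its change at 43% of the stretch of the path in which the bonds change, and C4-C1 reaches half of its change at 59% of that stretch.

And is this transition state early, central or late? At the transition state the two breaking bonds stand, on average, at 57% of their change in bond order; under 40% counts as early and over 60% as late, so it is central; the per cent of the stretch measures something else, the place on the way. The path has a single stage.

What remains of C4-C1 and N8-O9 on the far side of the transition state? The point at 76% of the stretch of the path in which the bonds change has an electronic energy at B3LYP-D3(BJ)/ma-def2-SVP (with p functions on hydrogen) in a conductor-like polarizable continuum model of acetonitrile of 16.6 kcal/mol above the minimum at the reactant end of the path, with 2.03 Å for C4-C1 (bond order 0.24), 2.32 Å for N8-O9 (0.14).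

From the point at 76% of that stretch the energy has 38.8 kcal/mol yet to fall to the minimum at the product end of the path. The step has a reaction energy that comes to -22.2 kcal/mol between the minima at the two ends of the path, in electronic energy at B3LYP-D3(BJ)/ma-def2-SVP (with p functions on hydrogen) in a conductor-like polarizable continuum model of acetonitrile.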